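I begin with what is drawn: `c12nc(n[c:7]([Cl:9])c1cc(-c1cccc(c1)Cl)n2C)N.c1[n-:4]ncc1>>c1c[n:4](nc1)-[c:7]1c2cc(-c3cc(ccc3)Cl)n(C)c2nc(N)n1.[Cl-:9]`. C7 carries Cl9. The substrate has a six-membered ring fused to a five-membered ring. That six-membered ring holds two nitrogens and an amino group. C7 is bonded to one of those nitrogens and to a fusion carbon. The five-membered ring carries a methyl group on its nitrogen and a chlorophenyl group on the carbon next to that nitrogen. The pyrazolide is a five-membered ring with two adjacent nitrogens. The negative charge is drawn on N4. The change drawn is an attack by an anionic nucleophile at an aromatic carbon that carries a halogen. One bond forms, C7-N4. One bond breaks, C7-Cl9.

Now the forecaster's reasoning. The forecaster expected the ring nitrogens to hold negative charge as the ring is attacked. The forecaster reasoned that the amino group and the fused five-membered ring would push density towards the positions that must accept charge. It reasoned that both effects should raise the barrier. The forecaster judged the delocalized pyrazolide to be a moderate nucleophile. The forecaster expected the contact of the two partners to deepen the starting well. From these costs the forecaster inferred a figure for the barrier. The forecaster reasoned that the step should release energy and that the transition state should be roughly central. The forecaster pictured C7-Cl9 clearly stretched and C7-N4 somewhat longer than in the product.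

I go to the saddle point. The optimised structure has 2.17 Å for C7-N4 and 1.76 Å for C7-Cl9 in the transition state. The guess of 1.88 Å for C7-N4 lay 0.29 Å too short. On the other bond, the guess of 2.12 Å for C7-Cl9 proved 0.36 Å too long. I set two lengths beside these: C7-Cl9 at 1.74 Å at the reactant end of the path, and C7-N4 at 1.41 Å at the product end of the path.

Next I want the bonding itself. GFN2-xTB supplied both the charges and the Wiberg bond orders. I read a C7-N4 bond order of 0.28 at the transition state and a C7-Cl9 bond order of 0.93. By both the lengths and the bond orders, the transition state lies earlier than the roughly central one the forecaster expected.

Which partner gives electrons? The pyrazolide has given up charge at the saddle point, and the substrate has taken up charge at the saddle point.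

Now I need the height. Gas-phase free energy (1 atm, 298 K, Grimme's treatment of low modes) is meant, counted from the complex of the two partners, except where stated. Both geometries and energies stem from a neural network potential named OrbMol v2. For this step I get a barrier of 18.5 kcal/mol. The blind guess of 15.0 kcal/mol for the barrier came out 3.5 kcal/mol too low. My final number for the step is a reaction energy that comes to -30.7 kcal/mol from one end of the path to the other, where the products lie together as one complex. The path began from a single initial conformer. The potential aims to copy ωB97M-V with def2-TZVPD. A correction fitted to DFT on steps of this kind lowered the energy of the saddle point by three tenths of a kcal/mol.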